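`N/[O+]=[C:3](/N)[O:5][O-:6]`

Notes to self on the ring closure. The reacting atoms C3, O5 and O6 make a ring of three atoms at the saddle point, and that is where the new bond forms. Start from the drawn reactant, `N/[O+]=[C:3](/N)[O:5][O-:6]`. C3 carries an amino group, a double bond to a positively charged oxygen that itself bears an amino group, and a single bond to O5. O5 is bonded on to O6, which holds the negative charge and has no other partner. In the product, `NO[C:3]1(N)[O:6][O:5]1`, both formal charges are gone, the exocyclic oxygen is singly bonded to C3, and C3, O5 and O6 sit in a three-membered ring as drawn. So the one new bond is C3-O6, which forms when the terminal oxygen swings round onto the carbon two atoms away. The whole step reads `N/[O+]=[C:3](/N)[O:5][O-:6]>>NO[C:3]1(N)[O:6][O:5]1`.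

Questions to keep open while reading on. How high is the climb to close this ring? How much does that number move when the level changes while the structures stay as they were optimised? And where does the product end of the path lie at each level?

Convention before any number: what follows is electronic energy at B3LYP-D3(BJ)/def2-SVP in the gas phase wherever nothing else is named, with each barrier counted from the minimum at the reactant end of the path.

Starting with the level of the geometries, the closure has a barrier in electronic energy above the minimum at the reactant end of the path at B3LYP-D3(BJ)/def2-SVP in the gas phase that comes to 3.3 kcal/mol. For the product side the same level yields a reaction energy of -14.5 kcal/mol in electronic energy between the minima at the two ends of the path at B3LYP-D3(BJ)/def2-SVP in the gas phase.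

Next level, single points only. Here the calculation finds a barrier in electronic energy above the minimum at the reactant end of the path at M06-2X/def2-TZVP//B3LYP-D3(BJ)/def2-SVP in the gas phase that comes to 3.7 kcal/mol. Set against the starting level, in electronic energy in the gas phase, the change from B3LYP-D3(BJ)/def2-SVP to M06-2X/def2-TZVP//B3LYP-D3(BJ)/def2-SVP moves the barrier, counted from the minimum at the reactant end of the path, by 0.4 kcal/mol, which counts as about the same. Going on to the product end, there is a reaction energy of -18.6 kcal/mol in electronic energy between the minima at the two ends of the path at M06-2X/def2-TZVP//B3LYP-D3(BJ)/def2-SVP in the gas phase.

Third level, again single points. The closure comes with a barrier in electronic energy above the minimum at the reactant end of the path at ωB97M-V/def2-TZVP//B3LYP-D3(BJ)/def2-SVP in the gas phase that comes to 2.8 kcal/mol. The product end has a reaction energy of -16.8 kcal/mol in electronic energy between the minima at the two ends of the path at ωB97M-V/def2-TZVP//B3LYP-D3(BJ)/def2-SVP in the gas phase. As for the shift of the climb, in electronic energy in the gas phase, the change from B3LYP-D3(BJ)/def2-SVP to ωB97M-V/def2-TZVP//B3LYP-D3(BJ)/def2-SVP moves the barrier, counted from the minimum at the reactant end of the path, by 0.4 kcal/mol, which counts as about the same.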